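In `N#C[C:4]1=[C:5](C#N)[C@H:8]2[CH2:2][CH2:9][C@@H:10]1[CH:11]=[C:7]2c1cc(F)cc(F)c1>>N#C[c:4]1[c:5](C#N)[cH:8][c:7](-c2cc(F)cc(F)c2)[cH:11][cH:10]1.[CH2:2]=[CH2:9]`, the carbons next to the two bonds that break carry the substituents: C4 and C5 each bear a cyano group, and C7 bears a phenyl ring with a fluorine atom on each of its two meta positions. As drawn, from left to right, this step is a retro-Diels-Alder loss of an alkene from a bicyclooctadiene to an arene. The reactant `N#C[C:5]1=[C:4](C#N)[C@H:10]2[CH:11]=[C:7](c3cc(F)cc(F)c3)[C@@H:8]1[CH2:2][CH2:9]2` has two bridgehead carbons, C8 and C10, each carrying one hydrogen, and three bridges join them. One bridge is made of the two methylene groups C2 and C9, with C2 bonded to C8 and C9 bonded to C10. The second holds the double bond between C4 and C5, with C5 bonded to C8 and C4 bonded to C10. The third holds the double bond between C7 and C11, with C7 bonded to C8 and C11 bonded to C10. C8-C2 and C10-C9 break, and C9-C2 rises to a double bond. The two methylene carbons leave as ethene, `C=C`. C8-C5, C8-C7, C4-C10 and C10-C11 gain double-bond character. C5-C4 and C11-C7, drawn double in the reactant, are bonds of the benzene ring in the product. That product, `N#C[c:4]1[cH:10][cH:11][c:7](-c2cc(F)cc(F)c2)[cH:8][c:5]1C#N`, has C4, C5, C8, C7, C11 and C10 as its ring atoms, with hydrogen on C8, C11 and C10. In it, C7 stands para to C4 and meta to C5. One level serves throughout, B3LYP-D3(BJ)/def2-SVP, and the energies are electronic; the zero of every barrier is the reactant at its lowest located minimum; the geometries are those optimised in the gas phase, and a solvent model enters by single-point energies on them. This step's barrier stands at 31.0 kcal/mol in the gas phase and at 30.5 kcal/mol in a conductor-like polarizable continuum model of toluene; that makes a shift of -0.5 kcal/mol. With 158 steps of this class counted, the barrier shifts by a median of -0.4 kcal/mol, in eight of ten steps by -0.6 kcal/mol to -0.1 kcal/mol; this step belongs to those counted and lies within that span. Turning to a further step of this class, its barrier in the gas phase less 0.4 kcal/mol stands for the one in the conductor-like model of toluene; the margin on that is 0.3 kcal/mol (so far does the span reach from its median); that margin is on the change of medium alone; the margin of this class is larger than half of its median shift (0.3 kcal/mol against 0.4 kcal/mol): in eight of ten counted steps the barrier shifts the same way, by -0.6 kcal/mol at one end and -0.1 kcal/mol at the other. With this step's own numbers the rule reads 31.0 kcal/mol less 0.4 kcal/mol, or 30.6 kcal/mol; the barrier computed in the conductor-like model of toluene is 30.5 kcal/mol, and that leaves 0.1 kcal/mol, inside the margin; had nothing been taken off, 0.5 kcal/mol would lie between the two.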